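The first thought on seeing these structures, for the forecaster as for you, would be to put a name to the reaction. Here is what lies on the board: `C/[N+:5]([CH2-:9])=[CH:7]/[C:3](C)=O.C/[CH:4]=[CH:2]/C(F)(F)F>>C[N:5]1[CH2:9][C@@H:2](C(F)(F)F)[C@H:4](C)[C@@H:7]1[C:3](C)=O`. As drawn, from left to right, this step is a 1,3-dipolar cycloaddition of an azomethine ylide to an alkene. Partner A is `[CH2-:9]/[N+:5](C)=[CH:7]\[C:3](C)=O`, which bears C3, N5, C7 and C9, and partner B is `C/[CH:4]=[CH:2]/C(F)(F)F`, which bears C2 and C4.

Read the drawing with me. Partner A has a methylene end at C9 and a carbon, C7, that bears an acetyl group, and N5 stands between them with its methyl group. Partner B has C2 bearing the trifluoromethyl group and C4 bearing a methyl group, joined by a double bond. Which bonds must form? C7-C4 and C9-C2 form in the same step, and C4-C2 and N5-C7 drop to single bonds. The product as drawn holds a five-membered ring.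

What would you make of this with nothing but the drawing in front of you? The forecaster reasoned that the unsubstituted end C9 would be the most nucleophilic end of partner A. The forecaster argued that the trifluoromethyl group should make the neighbouring C2 electrophilic, which is probably mistaken, since such a group usually makes the far carbon, C4, the electrophilic one. It expected C9-C2 to be the short contact at the transition state, and it attached a figure to that distance. It expected C7-C4 to stay noticeably longer, since both ends should be harder to reach and C7 should be less nucleophilic. The forecaster judged partner B only modestly activated and expected the methyl group on C4 to resist the approach. From those two points the forecaster reasoned toward a figure for the barrier. The forecaster pictured one bond well formed and the other quite long, and it concluded that the transition state would be central.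

Now to the calculation. The shape studied here is exo, with the carbonyl of the acetyl group s-cis to the reacting N5-C7 double bond. Endo and exo go by the alkene's methyl group here, and not by its trifluoromethyl group. Does anything stop along the way? The path runs in one stage.

How far apart do the reacting carbons stand at the saddle point? Take the pair that holds the methylene end: the optimised structure has C9-C2 at 2.19 Å at the transition state. On this distance, the forecast of 2.20 Å for C9-C2 turned out 0.01 Å too long, which counts as a hit. And the pair that holds the acetyl-bearing carbon? The calculation places C7-C4 at 2.54 Å. The forecast of 2.60 Å for C7-C4 turned out 0.06 Å too long, which counts as a hit. For scale, look at the other end of the path, which has C9-C2 at 1.56 Å at the product end of the path and C7-C4 at 1.55 Å.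

Next come the bond orders, and for them you need a convention: charges are IAO charges and bond orders are Wiberg bond orders in the IAO basis, at B3LYP-D3(BJ)/def2-SVP. What do the new bonds look like at the saddle point? You can read off a bond order of 0.37 for C9-C2 at the transition state and a bond order of 0.26 for C7-C4. Bonds already present in the partners are in play as well. Look at a bond order of 1.50 for C4-C2, a bond order of 1.17 for C7-C3 and a bond order of 1.35 for C9-N5.

How far has each new bond come on its way? C9-C2 has covered 37% of the way to its product bond order, and C7-C4 has covered 25% of the way to its product bond order. The two forming bonds have made 31% of their change in bond order on average. The calculation adds a synchronicity of 0.81 at the transition state. As to the look of the saddle point, the blind forecast that the transition state would be central does not hold: the saddle point is early.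

Turn now to the electrons, starting with the separate partners. Partner A has the HOMO of partner A at -5.2 eV at B3LYP-D3(BJ)/def2-SVP and the LUMO of partner A at -1.3 eV at B3LYP-D3(BJ)/def2-SVP. Partner B has the HOMO of partner B at -7.8 eV at B3LYP-D3(BJ)/def2-SVP and the LUMO of partner B at -0.5 eV at B3LYP-D3(BJ)/def2-SVP. Which way across does the frontier pairing run? The gap from the HOMO of partner A to the LUMO of partner B at B3LYP-D3(BJ)/def2-SVP, 4.7 eV, is smaller than the gap from the HOMO of partner B to the LUMO of partner A at B3LYP-D3(BJ)/def2-SVP, 6.6 eV.

Does charge actually move between the two? Partner A has given up 0.11 e of charge at the transition state, and partner B has taken up 0.11 e of charge at the transition state. Atom by atom, partner A holds a charge of -0.26 e on C7 at the reactant end of the path and a charge of -0.19 e on C7 at the transition state. At its methylene end it holds a charge of -0.22 e on C9 at the reactant end of the path and a charge of -0.18 e on C9 at the transition state. Partner B holds a charge of -0.07 e on C4 at the reactant end of the path and a charge of -0.11 e on C4 at the transition state. At its other alkene carbon it holds a charge of -0.23 e on C2 at the reactant end of the path and a charge of -0.23 e on C2 at the transition state.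

That brings you to the energies, and here is the convention for them: unless something else is named, barriers are counted from the complex of the two partners and given in electronic energy, in the gas phase, at ωB97X-D/def2-TZVP//B3LYP-D3(BJ)/def2-SVP. What does it cost to bend the partners out of shape? The calculation asks 10.5 kcal/mol of electronic energy to distort partner A into its transition-state shape at B3LYP-D3(BJ)/def2-SVP in the gas phase. For the other partner it asks 11.7 kcal/mol of electronic energy to distort partner B into its transition-state shape at B3LYP-D3(BJ)/def2-SVP in the gas phase. Against that cost stands an electronic interaction energy of -24.7 kcal/mol between the two distorted partners at the transition state at B3LYP-D3(BJ)/def2-SVP in the gas phase.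

And the whole path, from one end to the other? You get a reaction energy that comes to -46.0 kcal/mol between the minima at the two ends of the path, in electronic energy at ωB97X-D/def2-TZVP//B3LYP-D3(BJ)/def2-SVP in the gas phase.

So how high is the pass itself? The computed answer is a barrier of 12.2 kcal/mol above the complex of the two partners, in electronic energy at ωB97X-D/def2-TZVP//B3LYP-D3(BJ)/def2-SVP in the gas phase. The blind forecast of 13.0 kcal/mol for the barrier in electronic energy above the complex of the two partners at ωB97X-D/def2-TZVP//B3LYP-D3(BJ)/def2-SVP in the gas phase turned out 0.8 kcal/mol too high, which counts as a hit.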